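`C[C@H:5]1[CH:7]=[C:8](c2ccc(Br)cc2)[CH2:9][S:3]1(=O)=O>>C/[CH:5]=[CH:7]\[C:8](c1ccc(Br)cc1)=[CH2:9].O=[S:3]=O`

`C[C@H:5]1[CH:7]=[C:8](F)[CH2:9][S:3]1(=O)=O>>C/[CH:5]=[CH:7]\[C:8](F)=[CH2:9].O=[S:3]=O`

Read from left to right, both reactions drawn here are of one class: each is a cheletropic loss of sulfur dioxide from a 3-sulfolene to a diene.

The single change between the two structures is the group on C8: the 4-bromophenyl member carries a 4-bromophenyl ring there, and the fluoro member carries a fluorine atom. The two reactants are otherwise identical as drawn. Each is a five-membered cyclic sulfone. Going round the ring, one meets the sulfur atom S3, which bears two oxygen atoms; then C5, a stereocentre with a methyl group and one hydrogen; then C7 and C8, joined by a carbon-carbon double bond; and then the methylene carbon C9, which is bonded to S3.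

In both members, two bonds break, C5-S3 and C9-S3, and the sulfur atom leaves with its two oxygen atoms. No new bond forms between atoms that were apart in the reactant. Within the four-carbon chain that remains, C5-C7 rises to a double bond, C8-C9 rises to a double bond, and C7-C8 drops to a single bond. The varied group therefore stands on an atom that holds no bond to S3, directly next to C9, which loses its bond to S3. The products are sulfur dioxide and an open-chain diene, with the methyl group on its C5 end, a methylene end at C9, and the varied group on the inner carbon C8.

The barriers are told in electronic energy, all of them at B3LYP-D3(BJ)/def2-SVP; no structure is optimised anew in the solvent model: the geometries are the gas-phase ones; which barrier is the lower is said only for gaps over 1.0 kcal/mol; a barrier means, for both members, the height above the reactant at its lowest located minimum.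

In the gas phase one finds a barrier of 24.1 kcal/mol for the 4-bromophenyl member and of 21.6 kcal/mol for the fluoro member, a gap of 2.5 kcal/mol with the fluoro member as the lower.

The barriers in a conductor-like polarizable continuum model of toluene are 25.1 kcal/mol for the 4-bromophenyl member and 22.0 kcal/mol for the fluoro member; the fluoro member's is the lower by 3.1 kcal/mol.

The barriers move by +1.0 kcal/mol for the 4-bromophenyl member and by +0.4 kcal/mol for the fluoro member between the gas phase and the conductor-like model of toluene; taken as the fluoro member's barrier less the 4-bromophenyl member's, the gap is -2.5 kcal/mol in the gas phase and -3.1 kcal/mol in the conductor-like model of toluene, a move of 0.6 kcal/mol.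

Over 397 counted pairs, made of 293 reactions of this class, the sizes of the moves have these medians: 0.6 kcal/mol for a barrier, 0.4 kcal/mol for a gap; for eight of ten gaps the move is 0.8 kcal/mol or less; of the 225 pairs whose gap is called in the gas phase, the order is kept in the conductor-like model of toluene by 197, turned round by none and too close to call for 28; this pair is among those counted.

When a further pair of the class is taken up, take the gap in the gas phase as the estimate of the gap in the conductor-like model of toluene, usually to within 0.8 kcal/mol; the barriers themselves move somewhat further: 0.6 kcal/mol in the median against 0.4 kcal/mol, less than twice as far; the 0.8 kcal/mol comes from the spread of the gaps' moves and holds nothing of the error of the continuum model.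

The gap of this pair moves by 0.6 kcal/mol, which lies within the 0.8 kcal/mol of eight in ten; the order of the two holds, with the fluoro member the lower in the gas phase as in the conductor-like model of toluene.

How often such an estimate holds was counted on some computed cases of the class; for further cases it may hold less often.

On the same geometries the more reliable ωB97M-V/def2-TZVP gives gas-phase barriers of 38.1 kcal/mol for the 4-bromophenyl member and 36.2 kcal/mol for the fluoro member.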